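`C1CC1[C@@H:5]1[O:7][CH2:8][CH2:9]1`

A cyclopropyl group and one hydrogen sit on C5 of the oxetane ring in the step `C1CC1[C@@H:5]1[O:7][CH2:8][CH2:9]1>>C1CC1[CH:5]=[O:7].[CH2:8]=[CH2:9]`, and the other two ring carbons, C8 and C9, are unsubstituted methylene groups. Sorted by what happens to the bonds, this step stands with steps that start from one molecule, from two public data sets, recomputed alike, in which likewise a carbon-carbon bond breaks, a carbon-oxygen bond breaks, a carbon-carbon single bond becomes a double bond and a carbon-oxygen single bond becomes a double bond. The class takes in which changing bonds share an atom and leaves out all else in a structure; in size the members go up to 9 non-hydrogen atoms. The reactant is one neutral molecule, a saturated four-membered ring of one oxygen and three carbons. O7 is bonded to C5 on one side and to C8 on the other, C8 is bonded to C9, and C9 closes the ring through its bond to C5. C5 is a stereocentre, and the cyclopropyl group joins it through one of its own ring carbons. The only heteroatom in the molecule is O7. Two ring bonds break in this step, C5-C9 and C8-O7, and these two share no atom. C5-O7 rises to a double bond: C5 is now the carbonyl carbon of cyclopropanecarbaldehyde and bears the cyclopropyl group and one hydrogen. C9-C8 rises to a double bond: C8 and C9 are now the two carbons of ethene, each bearing two hydrogens. Both barriers are electronic energies in the gas phase, counted from the minimum at the reactant end of the path, on geometries from B3LYP-D3(BJ)/def2-SVP. 64.7 kcal/mol at M06-2X/def2-TZVP, 63.6 kcal/mol at ωB97M-V/def2-TZVP: this step's barrier moves by -1.1 kcal/mol between the two. Its class, 99 steps computed alike, has a median of -0.9 kcal/mol for that change, with eight of ten from -1.5 kcal/mol to +0.7 kcal/mol: this step lies inside that span. Here the allowance outweighs the class's median move, -0.9 kcal/mol; take the barrier at M06-2X/def2-TZVP of a next step computed alike and add the median of its class; the barrier at ωB97M-V/def2-TZVP should lie within 1.6 kcal/mol of that: it held in eight of ten or more of these steps. Left as it stands, this step's 64.7 kcal/mol at M06-2X/def2-TZVP lies 1.1 kcal/mol from its barrier at ωB97M-V/def2-TZVP; with the median added the sum reads 63.8 kcal/mol and misses by 0.2 kcal/mol: within the allowance. This step belongs to the 99 steps counted.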